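Which hydrogen moves in this nitrile ylide, where does it land, and how high is the barrier on its way?

Let us read the drawing atom by atom: `CC/[C:8](=[CH:2]/[CH-:7][N+:10]#[C:1]C)[CH3:4]>>CC[C:8](/[CH:2]=[CH:7]\[N:10]=[CH:1]\C)=[CH2:4]`. On the left, C1 carries a methyl group and is triple-bonded to N10, which bears the positive charge. N10 is bonded to C7, the carbon with the negative charge. C7 and C2 each carry one hydrogen and are joined by a single bond, and C2 is double-bonded to C8. C8 holds an ethyl group and the methyl carbon C4, and one of the three hydrogens on C4 is named H4.

Read the right-hand side the same way. The former H4 is now bonded to C1, which keeps its methyl group and is double-bonded to N10. Neither N10 nor C7 carries a formal charge any more. C7 is double-bonded to C2, C2 is singly bonded to C8, and C8 keeps its ethyl group and is double-bonded to C4, now a methylene end.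

As drawn, from left to right, this step is a [1,6] shift of hydrogen from a methyl group, cis to the dipole on the far carbon of the vinyl group, to the nitrile carbon of a C-vinyl nitrile ylide, giving a 2-azatriene.

The hydrogen gives us the two bonds to watch: H4-C1 forms and H4-C4 breaks. In the drawing, C4-C8 rises to a double bond, C8-C2 drops to a single bond and C2-C7 rises to a double bond. The chain between the two hydrogen-bearing ends runs C4, C8, C2, C7, N10, C1.

Now we can walk along the path, and two conventions hold from here on. Unless the sentence names something else, read every energy as electronic energy at B3LYP-D3(BJ)/def2-SVP in the gas phase and every barrier as measured from the minimum at the reactant end of the path. Likewise, the charges are IAO charges and the bond orders are of Wiberg's kind, in the IAO basis.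

Look at H4 between C4 and C1: at 51% of the stretch of the path in which the bonds change, the electronic energy at B3LYP-D3(BJ)/def2-SVP in the gas phase is 10.1 kcal/mol above the minimum at the reactant end of the path, with H4-C1 at 1.60 Å (bond order 0.22), H4-C4 at 1.18 Å (0.71).

Where does the transition state lie? The transition state lies at 60% of the stretch of the path in which the bonds change.

How high does it stand? The climb to it comes to a barrier of 11.2 kcal/mol above the minimum at the reactant end of the path, in electronic energy at B3LYP-D3(BJ)/def2-SVP in the gas phase. Beside it stands a barrier of 13.9 kcal/mol above the minimum at the reactant end of the path, in electronic energy at ωB97M-V/def2-TZVP//B3LYP-D3(BJ)/def2-SVP in the gas phase.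

And how far have the bond changes come at that saddle point? Judged by how far the bond changes have come at the transition state, 43% on average (under 40% early, over 60% late), the transition state is central; the per cent of the stretch says where it lies on the way, which is another measure. Along the path the bonds change in one stage.

Once more H4, C1 and C4: at 99% of the stretch of the path in which the bonds change, the electronic energy at B3LYP-D3(BJ)/def2-SVP in the gas phase is 4.7 kcal/mol below the minimum at the reactant end of the path, with H4-C1 at 1.10 Å (bond order 0.87), H4-C4 at 2.01 Å (0.04).

The path goes on beyond the point at 99% of that stretch: the energy there is still 13.3 kcal/mol above the minimum at the product end of the path. The step has a -18.0 kcal/mol reaction energy between the minima at the two ends of the path, in electronic energy at B3LYP-D3(BJ)/def2-SVP in the gas phase.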